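The groups on and next to the reacting atoms can be read off the drawing: `COC(=O)[C:1](/[CH:2]=[N:3]/c1ccncc1)=[N+:8]=[N-:5]>>COC(=O)[c:1]1[cH:2][n:3](-c2ccncc2)[n:5][n:8]1`.

As drawn, from left to right, this step is a ring closure of an alpha-diazoimine to a 1,2,3-triazole.

What is each molecule? The reactant is an open chain that ends in a pyridine ring, and that ring is its only one. The product has two rings: the same pyridine ring and a new five-membered ring of two carbon and three nitrogen atoms, the nitrogen atoms side by side.

What sits at the two atoms that meet? N3 is the imine nitrogen, and the pyridine ring stands on it, joined through the carbon across from the ring nitrogen. N5 is the end atom of the diazo group and bears the formal negative charge. N8, the inner atom of that group, bears the formal positive charge.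

What lies between the two? C2 bears one hydrogen atom, and C1 bears the methyl ester group.

Which bonds are new, and which are gone? N3-N5 forms, and that new bond closes the ring, which reads C1, C2, N3, N5, N8. No bond is drawn as broken. The product is drawn with no formal charge.

What becomes of the imine double bond? Written with alternating single and double bonds, the product has it no longer: N3-C2 drops to a single bond. C2-C1 rises to a double bond, and C1-N8 drops to a single bond.

The level is B3LYP-D3(BJ)/def2-SVP in the gas phase, for geometries and harmonic frequencies too; the two reaction energies told here are taken between the reactant and the product, each at its lowest located minimum, as the product side's energy less the reactant side's; throughout this class one molecule becomes another.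

The electronic reaction energy of this step, -12.5 kcal/mol, becomes -10.7 kcal/mol with zero-point energy: the correction amounts to +1.8 kcal/mol.

The correction is a change in zero-point energy, the energy that every vibration keeps even at absolute zero: as many molecules leave as entered, and what changes is how stiff the vibrations are.

Over 14,077 computed steps of every class in which one molecule becomes another (up to 26 non-hydrogen atoms), the correction has a median of 0.0 kcal/mol, and four in five lie between -0.9 kcal/mol and +1.8 kcal/mol; without a class to go by, the estimate is the electronic reaction energy itself, give or take 1.8 kcal/mol.

Within the class, over 92 counted steps, the correction has its median at +2.1 kcal/mol; +1.8 kcal/mol to +2.5 kcal/mol holds four of five; this step lies at the lower end of that range.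

For a further step of the class: add 2.1 kcal/mol to its electronic reaction energy to obtain the one with zero-point energy; margin 0.4 kcal/mol, as far as that range reaches from the median; a margin here is on the correction alone, not on the reaction energy's own accuracy.

On this step the coarser rule adds nothing: -12.5 kcal/mol against -10.7 kcal/mol computed, 1.8 kcal/mol apart, inside the coarser rule's margin of 1.8 kcal/mol.

The class's rule yields -12.5 kcal/mol plus 2.1 kcal/mol, that is -10.4 kcal/mol, and leaves 0.3 kcal/mol to the computed -10.7 kcal/mol: inside the class's margin of 0.4 kcal/mol; here the class's rule comes nearer.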